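The bonds to be made and broken are read from the labels of `C[CH2:7][C:1]Cl>>C/[CH:7]=[CH:1]/Cl`. As drawn, from left to right, this step is a 1,2-shift of hydrogen in a singlet carbene. On the product side H7-C1 is the new bond, and H7-C7 is gone: H7 passes from C7 to the neighbouring carbon C1. C7-C1 rises to a double bond. The reactant, `C[CH2:7][C:1]Cl`, is a chain of three carbons that ends in the carbene centre C1. This carbon has a chlorine atom and C7 as its two substituents and bears no hydrogen. C7 is a methylene carbon: besides H7 it carries a second hydrogen and a methyl group. The product, `C/[CH:7]=[CH:1]/Cl`, is an alkene with chlorine at one end of its double bond. There C1 carries chlorine and the former H7, and C7 carries one hydrogen and the methyl group. The chlorine atom and the methyl group are drawn on opposite sides of the double bond. By reaction energy is meant the difference between the reactant and the product, each at its lowest located minimum; electronic energies in the gas phase are used throughout; the geometries come from B3LYP-D3(BJ)/def2-SVP and stay the same at both levels. From B3LYP-D3(BJ)/def2-SVP to ωB97M-V/def2-TZVP this step's reaction energy goes from -60.9 kcal/mol to -58.5 kcal/mol, a shift of +2.4 kcal/mol. Within the class, over 117 counted steps, the shift has its median at +3.7 kcal/mol; +2.6 kcal/mol to +5.4 kcal/mol holds eight of ten; this step is among those counted and lies under that span. Given a further step of the class, its reaction energy at B3LYP-D3(BJ)/def2-SVP plus 3.7 kcal/mol stands for the one at ωB97M-V/def2-TZVP, give or take 1.7 kcal/mol, that span's farthest reach from its median; such a margin covers the move from one level to the other and says nothing of the error left at the second. This step by the rule: -60.9 kcal/mol plus 3.7 kcal/mol comes to -57.2 kcal/mol; at ωB97M-V/def2-TZVP the calculation gives -58.5 kcal/mol; the difference, 1.3 kcal/mol, is inside the margin; a step beyond the span's end nearer the median can still lie inside the margin, which is the span's longer side.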